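`COC(=O)Oc1c[cH:8][cH:9][cH:7][c:5]1[O:10][CH2:2][CH:6]=[CH2:3]`

Two bonds have to change on this board: C7-C3 has to form and O10-C2 has to break. We write the whole step down, labels and all: `COC(=O)Oc1c[cH:8][cH:9][cH:7][c:5]1[O:10][CH2:2][CH:6]=[CH2:3]>>COC(=O)OC1=C[CH:8]=[CH:9][C@@H:7]([CH2:3][CH:6]=[CH2:2])[C:5]1=[O:10]`. The step drawn here, read from left to right, is a Claisen-type [3,3]-sigmatropic rearrangement of an allyl vinyl or allyl aryl ether, sulfide or amine.

Let us read the left side slowly. We have a benzene ring carrying two neighbouring oxygens. One of them, O10, sits on the ring carbon C5 and holds the allyl chain, whose three carbons run C2, C6, C3: C2 is the methylene bonded to O10, C6 is the middle carbon, and C3 is the terminal carbon of the double bond. The other oxygen belongs to the methyl carbonate group on the ring carbon next to C5. The other ring neighbour of C5 is C7, a carbon with one hydrogen.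

Now the right side. C7 holds the allyl chain through C3 and keeps its hydrogen. O10 is a carbonyl oxygen: C5-O10 rises to a double bond. In the chain, C2-C6 rises to a double bond and C6-C3 drops to a single bond. In the ring, C9-C8 stands double, while C7-C9 and C7-C5 are drawn single. Going round O10, C2, C6, C3, C7 and C5 we pass six atoms, and at the transition state the calculation has these six in a ring of boat shape, lying roughly as in the boat form of cyclohexane. C7-C9 and C9-C8 lie outside that ring.

Two conventions go on the board. Barriers are counted from the minimum at the reactant end of the path; unless something else is named they are given in electronic energy, in the gas phase, at B3LYP-D3(BJ)/def2-SVP. Bond orders are Wiberg bond orders in the IAO basis.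

Now we go along the path from the reactant end. Our eyes rest on C7-C3 and O10-C2: at 4% of the stretch of the path in which the bonds change the electronic energy at B3LYP-D3(BJ)/def2-SVP in the gas phase is 14.6 kcal/mol above the minimum at the reactant end of the path, with C7-C3 at 2.71 Å (bond order 0.03), O10-C2 at 1.55 Å (0.83). We keep C7-C3 and O10-C2 on the board: at 50% of that stretch the energy is 33.5 kcal/mol, with C7-C3 at 2.37 Å (bond order 0.25), O10-C2 at 2.17 Å (0.30). The point at 50% of that stretch is not the path's end: its energy stands 22.9 kcal/mol above the minimum at the product end of the path. The calculation gives a 10.6 kcal/mol reaction energy in electronic energy between the minima at the two ends of the path at B3LYP-D3(BJ)/def2-SVP in the gas phase.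

Where on the stretch does the transition state lie? The transition state comes at 57% of the stretch of the path in which the bonds change. How high does it stand? The climb comes out as a barrier of 33.9 kcal/mol in electronic energy above the minimum at the reactant end of the path at B3LYP-D3(BJ)/def2-SVP in the gas phase. Beside it stands a barrier of 41.9 kcal/mol in electronic energy above the minimum at the reactant end of the path at ωB97M-V/def2-TZVP//B3LYP-D3(BJ)/def2-SVP in the gas phase.

How far have the bond changes come there? Judged by how far the bond changes have come at the transition state, 56% on average (under 40% early, over 60% late), the transition state is central; the per cent of the stretch says where it lies on the way, which is another measure. The path has a single stage.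

Do C7-C3 and O10-C2 change together, or one after the other? Along the path C7-C3 lags behind O10-C2. Each bond has its own mark on the stretch: O10-C2 reaches half of its change at 36% of the stretch of the path in which the bonds change, and C7-C3 reaches half of its change at 67% of that stretch. At the transition state, O10-C2 is further along than C7-C3 at the transition state.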